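The forecaster could see the structures of this step, the bonds that change, the level and the medium, and it could see no number from the calculation. The reaction as drawn is `Clc1ccc([CH2:4][C:8](=[O:5])[N-:3][Br:6])cc1>>Clc1ccc([CH2:4][N:3]=[C:8]=[O:5])cc1.[Br-:6]`. The step drawn here, read from left to right, is a Hofmann rearrangement of an N-haloamide anion to an isocyanate and a halide ion.

What do the structures show? The anion on the left has its formal negative charge on N3. N3 carries Br6 and is joined to the carbonyl carbon C8. C8 holds O5 and the methylene carbon C4, and C4 stands on a ring with a chlorine at its far end. On the right C4 stands on N3, the atoms N3, C8 and O5 make up the isocyanate group, and bromide is free. Three bonds change as drawn: C4-N3 forms, C4-C8 breaks and N3-Br6 breaks. C8-N3 rises to a double bond.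

What should the barrier be? The forecaster reasoned that the lone pair on N3 would push out bromide and that C4 would supply electrons to the electron-poor nitrogen. Bromide should be a good leaving group, and the polar continuum should stabilise it as it departs. A partial positive charge at C4 should find stabilisation in the aromatic ring, even with the mildly withdrawing chlorine on the far side. The forecaster thought that these points should keep the barrier below that of an alkyl migrant, and it inferred a single figure for the height.

And the geometry? The forecaster pictured one coupled motion in which C4 would bridge C8 and N3. It expected the halide loss to be somewhat ahead of the migration. It guessed a length for the stretched N3-Br6 and a length for the stretched C4-C8. The forecaster reasoned that partly broken and partly formed bonds should balance at the saddle point. That balance should place the transition state near the middle of the path.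

How high is the barrier, then? Energies are given in electronic energy at ωB97M-V/def2-TZVP//B3LYP-D3(BJ)/ma-def2-SVP (with p functions on hydrogen) in a conductor-like polarizable continuum model of water, unless something else is named, and a barrier is counted from the minimum at the reactant end of the path; the geometries were optimised in that medium too. For the step as a whole the calculation has a reaction energy in electronic energy between the minima at the two ends of the path at ωB97M-V/def2-TZVP//B3LYP-D3(BJ)/ma-def2-SVP (with p functions on hydrogen) in a conductor-like polarizable continuum model of water that comes to -38.0 kcal/mol. Along the way, the path has a single stage. The climb to the saddle point comes next. Keeping the structures of the saddle point and of the minima on both sides as B3LYP-D3(BJ)/ma-def2-SVP (with p functions on hydrogen) gave them, the barrier in electronic energy above the minimum at the reactant end of the path in a conductor-like polarizable continuum model of water is 15.0 kcal/mol at B3LYP-D3(BJ)/ma-def2-SVP (with p functions on hydrogen), 13.4 kcal/mol at B3LYP-D3(BJ)/def2-TZVP, 18.7 kcal/mol at M06-2X/def2-TZVP, 18.9 kcal/mol at ωB97X-D/def2-TZVP and 19.4 kcal/mol at ωB97M-V/def2-TZVP. As to the height, the blind forecast of 19.0 kcal/mol for the barrier in electronic energy above the minimum at the reactant end of the path at ωB97M-V/def2-TZVP//B3LYP-D3(BJ)/ma-def2-SVP (with p functions on hydrogen) in a conductor-like polarizable continuum model of water lies 0.4 kcal/mol under the calculated value and counts as a hit.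

How far have the bonds stretched at the saddle point? That point has a single imaginary frequency of 460i cm-1. The calculation sets C4-C8 measuring 1.55 Å at the reactant end of the path beside C4-C8 measuring 1.79 Å at the transition state. The forecast of 1.95 Å for C4-C8 is 0.16 Å longer than the calculated value. For the nitrogen-bromine bond the optimised structure has N3-Br6 measuring 1.96 Å at the reactant end of the path and N3-Br6 measuring 2.57 Å at the transition state. The forecast of 2.45 Å for N3-Br6 is 0.12 Å shorter than the calculated value and counts as a hit. The new bond has C4-N3 measuring 2.13 Å and C4-N3 measuring 1.45 Å at the product end of the path.

What do the bond orders say? The bond orders are of Wiberg's kind, in the IAO basis and the charges are IAO charges, at B3LYP-D3(BJ)/ma-def2-SVP (with p functions on hydrogen). The calculation finds a bond order of 0.25 for C4-N3 at the transition state, a bond order of 0.52 for C4-C8 and a bond order of 0.31 for N3-Br6. The bond order of N3-Br6 at the transition state, 0.31, is smaller than that of C4-C8, 0.52. The bonds from C8 to N3 and O5 stand at a bond order of 1.77 for C8-N3 at the transition state and a bond order of 1.61 for O5-C8.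

Where has the charge gone? The bromine shows a charge of -0.11 e on Br6 at the reactant end of the path and a charge of -0.70 e on Br6 at the transition state. Beside it stands the nitrogen, with a charge of -0.58 e on N3 at the reactant end of the path and a charge of -0.37 e on N3 at the transition state.

How far along is the transition state? C4-N3 stands at 24% of its change in bond order, and C4-C8 stands at 43% of its change in bond order. For the bond to bromine, N3-Br6 stands at 66% of its change in bond order. At the transition state, C4-N3 is less advanced than N3-Br6, and N3-Br6 is further along than C4-C8 at the transition state. On average the three forming and breaking bonds stand at 44% of their change in bond order at the transition state. The place of the saddle point on the path comes last: the blind forecast that the transition state would be central holds: this is a central transition state.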